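A: How high is the barrier for this amide?

B: Let us begin with the drawing. `C(C)[O:7][C:1]([CH2:4][N:8]([CH2:5]c1ccccc1)[C:9](=[O:3])[c:6]1c(C(=O)O)[nH]c([n:2]1)-c1ccccc1)=O`

A: Where do the numbers for this motion come from?

B: Structures and energies stem from the neural network potential OrbMol v2.

A: And what kind of motion are we following?

B: No bond forms or breaks: this is a turn around the bond from carbon to nitrogen of a tertiary amide.

A: Then tell me what sits on each end of C9-N8.

B: N8 carries two methylene groups. C4 leads to the ester carbon C1, whose single-bonded oxygen O7 bears an ethyl group, and C5 leads to a phenyl ring. C9 carries the carbonyl oxygen O3 and the ring carbon C6.

A: What kind of ring holds C6?

B: An imidazole. N2 is bonded to C6, the ring carbon on its other side bears a carboxylic acid, and next along come the ring nitrogen with its hydrogen and the carbon with a second phenyl ring.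

A: The drawing leaves several things open. Which group on N8 faces O3 at each end of the motion?

B: In the starting form C4 stands on the side of O3, and in the final form C5 does.

A: What becomes of the turning bond, and does N8 keep its shape along the way?

B: C9-N8 is 1.36 Å in the starting form, 1.43 Å at the top of the barrier and 1.36 Å in the final form. In the starting form the angle sum at N8 is 358°, at the top of the barrier about 340°, in the final form 360°.

A: How do the two methylene groups get past O3?

B: At the top of the barrier both groups on N8 lean toward O3, one on each face of the carbonyl plane. At the top of the barrier the torsion angle O3-C9-N8-C4 comes to 69°; it is about 0° in the starting form and about -175° in the final form. At the top of the barrier the dihedral angle O3-C9-N8-C5 comes to -63°; it is about -165° in the starting form and about 10° in the final form.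

A: Does the ester arm stay still during all this?

B: C1-C4 turns as well on the way. The dihedral angle O7-C1-C4-N8 moves from about 160° in the starting form to 112° at the top of the barrier and to about 165° in the final form.

A: And does the amide carbonyl hold its place against the imidazole ring?

B: C9-C6 turns as well on the way. The tilt about C9-C6, counted from flat, reads about 35° at the top of the barrier, against about 50° in the starting form and about 80° in the final form.

A: Now back to my first question. How are the energies counted?

B: Barriers start from the first minimum, in gas-phase electronic energy. On that scale the rotation passes over a 19.8 kcal/mol barrier. The path started from a single initial conformer.

A: Where does the motion finish on the same scale?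

B: The end lies at 0.8 kcal/mol against the start, which counts as level.

A: What was the network behind these figures built to copy?

B: The potential aims to copy ωB97M-V in def2-TZVPD.

A: Was any other saddle point looked for?

B: Only one of the two ways over the top was calculated.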